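In `O=C(C(F)(F)F)[C:1]1=[CH:6][CH2:12][CH2:7][CH:2]=[CH:9]1.N#C/[CH:8]=[CH:11]/C#N>>O=C(C(F)(F)F)[c:1]1[cH:6][cH:12][cH:7][cH:2][cH:9]1.N#C[CH2:8][CH2:11]C#N` the bonds to make are H12-C8 and H7-C11, and the bonds to break are H12-C12 and C7-H7. The step drawn here, read from left to right, is a transfer of two hydrogens from a dihydroarene to an alkene, drawn as one step.

The dihydroarene is `O=C([C:1]1=[CH:6][CH2:12][CH2:7][CH:2]=[CH:9]1)C(F)(F)F`, a six-membered carbon ring. Going round it, the atoms are C1, C6, C12, C7, C2 and C9. The drawn double bonds are C1-C6 and C2-C9. C1 carries the trifluoroacetyl group, a ketone carbonyl with a trifluoromethyl group on its far side. C6, C2 and C9 each bear one hydrogen. C12 and C7 are neighbouring methylene carbons, the two saturated atoms of the ring: C12 is bonded to C6 and C7, and C7 is bonded to C12 and C2. Of the two hydrogens on C12, H12 is the one that leaves; on C7 it is H7.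

The alkene is `N#C/[CH:8]=[CH:11]/C#N`, fumaronitrile: C8 and C11 are joined by a double bond, each carries one hydrogen and one cyano group, and the two cyano groups stand trans as drawn. The two hydrogens go to different alkene carbons: H12 from C12 goes to C8, and H7 from C7 goes to C11. C8-C11 drops to a single bond. In the ring, C12-C7, C12-C6 and C7-C2 gain double-bond character, and C1-C6 and C2-C9, drawn double in the reactant, become bonds of a new benzene ring.

That ring is the one in `O=C([c:1]1[cH:6][cH:12][cH:7][cH:2][cH:9]1)C(F)(F)F`, with the trifluoroacetyl group still on C1 and one hydrogen left on each of C12 and C7. The alkene has become succinonitrile, `N#C[CH2:8][CH2:11]C#N`, in which C8 and C11 are methylene carbons, each with its cyano group.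

Gas phase, electronic energies, barriers from the separated molecules; the geometries come from B3LYP-D3(BJ)/def2-SVP. Between B3LYP-D3(BJ)/def2-SVP and ωB97M-V/def2-TZVP this step's barrier moves by +11.0 kcal/mol: from 20.9 kcal/mol to 31.9 kcal/mol. That move has a median of +11.4 kcal/mol in its class (32 steps computed alike) and runs from +10.8 kcal/mol to +11.9 kcal/mol in eight of ten: this step lies inside that span. A next step of this class computed alike: its barrier at B3LYP-D3(BJ)/def2-SVP plus the class's median, give or take 0.6 kcal/mol, is what to expect at ωB97M-V/def2-TZVP: it held in eight of ten or more of these steps. For this step the sum is 32.3 kcal/mol and the barrier at ωB97M-V/def2-TZVP 31.9 kcal/mol: 0.4 kcal/mol apart, within the allowance; taken as it is, the barrier at B3LYP-D3(BJ)/def2-SVP misses that at ωB97M-V/def2-TZVP by 11.0 kcal/mol; this step is itself among the 32 steps counted.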